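Look at what sits on and next to the reacting atoms, as drawn: `[CH:3]#[N+:2][S-:7].c1coc([C:6]#[N:1])n1>>c1coc(-[c:6]2[s:7][n:2][cH:3][n:1]2)n1`. As drawn, from left to right, this step is a 1,3-dipolar cycloaddition of a nitrile sulfide to a nitrile.

What do you see on the left? The nitrile sulfide is a chain of three heavy atoms: C3, N2 and S7. C3 carries one hydrogen, and a triple bond joins it to N2. N2 bears a formal positive charge and is singly bonded to S7. S7 bears a formal negative charge and has N2 as its one neighbour. You can therefore take C3 and S7 as the two ends of the chain, one a carbon with a hydrogen, the other a bare sulfur.

And the partner? It is a cyano group on an oxazole. C6 is triple-bonded to N1, and N1 is a bare terminal nitrogen. The oxazole is a five-membered ring of one oxygen, one nitrogen and three carbons. C6 hangs on the ring carbon that stands between that oxygen and that nitrogen.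

Which bonds must form? There are two, and the labels tell you which end meets which. C3-N1 forms, joining the carbon end of the chain to the cyano nitrogen. S7-C6 forms, joining the sulfur end to the cyano carbon.

What happens to the two triple bonds? C3-N2 is drawn as a triple bond on the left and as a ring bond on the right, and N1-C6 likewise.

What is new on the right? It is a thiadiazole, a second five-membered ring, made of S7, N2, C3, N1 and C6, with the formal charges gone. In it, C3 bears the hydrogen and C6 bears the oxazole.

Counted from the separated molecules; in this class two molecules meet at the saddle point; all at B3LYP-D3(BJ)/def2-SVP, geometries and harmonic frequencies too, as ideal gases at 298.15 K and 1 atm each. From electronic to Gibbs free energy a barrier adds three changes: zero-point energy, thermal enthalpy, and entropy times minus the temperature. A correction of +11.9 kcal/mol leads from 2.9 kcal/mol in electronic energy to 14.8 kcal/mol in free energy. The entropy term alone comes to +11.5 kcal/mol: at the saddle point two molecules move as one unit, and free motion has turned into vibration. Four in five of 30 counted reactions of the class show a correction from +11.7 kcal/mol to +13.9 kcal/mol, median +12.6 kcal/mol; here it lies inside that range. For a further reaction of the class: its electronic barrier plus 12.6 kcal/mol, margin 1.3 kcal/mol: enough in at least four of five counted reactions. 2.9 kcal/mol plus 12.6 kcal/mol makes 15.5 kcal/mol; computed: 14.8 kcal/mol; the gap, 0.7 kcal/mol, lies inside the margin.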